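`C1COC([CH2:7][C:6](=[O:5])[N-:1][Cl:2])O1`

One bond has to be made and two have to be broken: C7-N1 forms, while C7-C6 and N1-Cl2 break. The drawing is `C1COC([CH2:7][C:6](=[O:5])[N-:1][Cl:2])O1>>C1COC([CH2:7][N:1]=[C:6]=[O:5])O1.[Cl-:2]`. As drawn, from left to right, this step is a Hofmann rearrangement of an N-haloamide anion to an isocyanate and a halide ion.

Read the starting anion `[O:5]=[C:6]([CH2:7]C1OCCO1)[N-:1][Cl:2]` from the nitrogen end. N1 carries the negative charge and Cl2, and it is joined to the carbonyl carbon C6. C6 also holds O5 and the methylene carbon C7. The other substituent on that methylene is a five-membered ring with two oxygen atoms, the same ring on both sides of the arrow. In `[O:5]=[C:6]=[N:1][CH2:7]C1OCCO1` C7 stands on N1, and C6 keeps only N1 and O5 as partners. C6-N1 rises to a double bond. The chlorine leaves as `[Cl-:2]`. Count the neighbours of N1 as drawn: C6 and Cl2 on the left, C6 and C7 on the right. So C7 has to move from C6 across to N1, and Cl2 has to go from N1. Nothing in the ring is drawn differently on the right, so the action lies at C7, C6, N1 and Cl2. C7 carries two hydrogens on both sides of the arrow, and O5 stays on C6. That much I can read off the structures; how high the barrier is and where the transition state lies stay open.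

What follows is electronic energy at B3LYP-D3(BJ)/ma-def2-SVP (with p functions on hydrogen) in a conductor-like polarizable continuum model of water wherever nothing else is named, with each barrier counted from the minimum at the reactant end of the path; the geometries were optimised in that medium too. By bond order is meant the Wiberg bond order in the IAO basis.

Look at N1, C7 and Cl2: 2% into the stretch of the path in which the bonds change, the electronic energy at B3LYP-D3(BJ)/ma-def2-SVP (with p functions on hydrogen) in a conductor-like polarizable continuum model of water stands at 6.0 kcal/mol above the minimum at the reactant end of the path; C7-N1 is 2.32 Å long (bond order 0.04), C7-C6 is 1.56 Å long (0.89), N1-Cl2 is 2.01 Å long (0.82).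

Where does the transition state lie? The transition state comes at 43% of the stretch of the path in which the bonds change. Take C7, N1 and Cl2 at that saddle point: 43% into the stretch of the path in which the bonds change, the electronic energy at B3LYP-D3(BJ)/ma-def2-SVP (with p functions on hydrogen) in a conductor-like polarizable continuum model of water stands at 17.9 kcal/mol above the minimum at the reactant end of the path; C7-N1 is 2.04 Å long (bond order 0.31), C7-C6 is 1.72 Å long (0.57), N1-Cl2 is 2.51 Å long (0.26). The calculation gives a barrier of 17.9 kcal/mol in electronic energy above the minimum at the reactant end of the path at B3LYP-D3(BJ)/ma-def2-SVP (with p functions on hydrogen) in a conductor-like polarizable continuum model of water. Beside it stands a barrier of 24.2 kcal/mol in electronic energy above the minimum at the reactant end of the path at ωB97M-V/def2-TZVP//B3LYP-D3(BJ)/ma-def2-SVP (with p functions on hydrogen) in a conductor-like polarizable continuum model of water.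

How far have the bond changes come at that point? Judged by how far the bond changes have come at the transition state, 47% on average (under 40% early, over 60% late), the transition state is central; the per cent of the stretch says where it lies on the way, which is another measure. Which has come further there, N1-Cl2 or the bonds at C7? At the transition state, N1-Cl2 is further along than C7-N1, and at the transition state, C7-C6 is less advanced than N1-Cl2.

Do the three bonds change together or one after the other? Along the path N1-Cl2 changes before C7-N1, and along the path C7-C6 lags behind N1-Cl2. At what point of the stretch is each bond midway through its change? N1-Cl2 reaches half of its change at 33% of the stretch of the path in which the bonds change, C7-C6 reaches half of its change at 49% of that stretch and C7-N1 reaches half of its change at 57% of that stretch.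

Look once more at C7, N1 and Cl2: 96% into the stretch of the path in which the bonds change, the electronic energy at B3LYP-D3(BJ)/ma-def2-SVP (with p functions on hydrogen) in a conductor-like polarizable continuum model of water stands at 20.0 kcal/mol below the minimum at the reactant end of the path; C7-N1 is 1.53 Å long (bond order 0.88), C7-C6 is 2.11 Å long (0.06), N1-Cl2 is 3.05 Å long (0.01). The point at 96% of that stretch is not the path's end: its energy stands 24.0 kcal/mol above the minimum at the product end of the path. The whole step has a reaction energy in electronic energy between the minima at the two ends of the path at B3LYP-D3(BJ)/ma-def2-SVP (with p functions on hydrogen) in a conductor-like polarizable continuum model of water that comes to -44.0 kcal/mol.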